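Ethane and a peroxycarbamic acid are taken to ethene, hydrogen peroxide and formamide in the step `[CH3:5][CH3:6].N[C:9](=O)[O:2]O>>[CH2:5]=[CH2:6].O[OH:2].N[CH:9]=O`. How high is the barrier, and what is the reaction energy? The convention for both is the following. The saddle point and the energies are the RGD1 data set's: electronic energies at B3LYP-D3/TZVP in the gas phase, each side as the set optimised it, each molecule on its own. The set assigned the saddle point to this reaction with a trained classifier and reports no path followed from it at a DFT level. Bond orders (Wiberg, IAO basis) and IAO charges are ours, at B3LYP-D3(BJ)/def2-SVP on the set's geometries.

Which bonds change? In the reactants H5 sits on C5 and H6 on the neighbouring C6, and C9, the carbonyl carbon, is bonded to the peroxide oxygen O2. In the products the former H5 is on C9 and the former H6 is on O2. So H5-C9 and H6-O2 form, while C5-H5, C6-H6 and C9-O2 break, and C6-C5 rises to a double bond. At the saddle point the reacting atoms form a ring of six atoms.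

What would one expect for the barrier? The forecaster reasoned that the carbon-hydrogen bonds of ethane are strong and nonpolar. It reasoned that the amino group pushes electron density into the carbonyl group, so that C9 should accept a hydride poorly. Giving up two such hydrogens to a reluctant partner should cost well above what ordinary pericyclic steps cost.

What would one expect for the geometry? The forecaster mistook C9-O2 for a fragile bond, though the fragile one in a peroxy acid is the oxygen-oxygen bond, and thought that C9-O2 should be stretched beyond a single bond at the saddle point. The forming H5-C9 bond was expected to remain long there, because the forecaster pictured a late hydride transfer.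

How high is the climb? The calculation finds an 84.7 kcal/mol barrier above the separate reactants. The blind forecast of 60.0 kcal/mol for the barrier was 24.7 kcal/mol too low. The balance between the two sides is a 36.7 kcal/mol reaction energy, and for the way back there is a reverse barrier above the separate products that comes to 48.1 kcal/mol.

How do the five bonds stand at the saddle point? The optimised structure has lengths of 1.22 Å for H5-C9 and 1.47 Å for H6-O2 and 1.48 Å for C5-H5 and 1.22 Å for C6-H6 and 2.03 Å for C9-O2 at the transition state. On the hydrogen going to carbon, the forecast of 1.40 Å for H5-C9 was 0.18 Å too long. For the carbon-oxygen distance: the forecast of 1.95 Å for C9-O2 was 0.08 Å too short, which counts as a hit.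

How far has each hydrogen come? At the transition state, C5-H5 is further along than C6-H6, and at the transition state, H6-O2 is less advanced than H5-C9.

In short: a barrier of 84.7 kcal/mol above the separate reactants at B3LYP-D3/TZVP; a reaction energy of 36.7 kcal/mol at B3LYP-D3/TZVP. A second calculation, at the more reliable ωB97M-V/def2-TZVP//B3LYP-D3(BJ)/def2-SVP and with each molecule at its lowest located minimum, gives this step a forward barrier of 99.3 kcal/mol and a reaction energy of +42.6 kcal/mol.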